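I start with the drawing: `CC[C:8](C(=[OH+])[C:3]1=[CH:6][O:7]CCC1)=[CH2:4]>>CC[C+:8]1C(O)=[C:3]2CCC[O:7][C@@H:6]2[CH2:4]1`. C4 is a methylene end, double-bonded to C8. C8 carries an ethyl group and is joined to a carbon bearing the protonated oxygen, the site of the formal positive charge. That same carbon is joined on its other side to C3. The reactant holds a six-membered ring with one oxygen in it. C3 and C6 are ring atoms joined by a double bond. C6 carries one hydrogen and is bonded directly to the ring oxygen O7.

As drawn, from left to right, this step is a Nazarov cyclisation.

Now I list the changes. One bond forms: C4-C6. C4-C8 drops to a single bond. C3-C6 drops to a single bond. The product holds a five-membered carbon ring fused to the oxygen ring. The formal positive charge stands on C8 there, and the oxygen is a hydroxyl group on a carbon joined by a double bond to C3. C6-O7 is drawn single on both sides. I keep it on my list all the same.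

How far has the new bond come at the saddle point? What has happened to the two drawn double bonds? What do the two ends of the new bond carry? How high is the climb?

I take the new bond. Charges are IAO charges and bond orders are Wiberg bond orders in the IAO basis, at B3LYP-D3(BJ)/def2-SVP. The optimised saddle point has C4-C6 measuring 1.98 Å at the transition state, with a bond order of 0.49 for C4-C6. C4-C6 has made 50% of its change in bond order. The finished ring has C4-C6 measuring 1.56 Å at the product end of the path.

Now the two drawn double bonds. They stand at a bond order of 1.36 for C4-C8 at the transition state and a bond order of 1.19 for C3-C6. The bond to the ring oxygen has a bond order of 1.18 for C6-O7.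

Next, the ends of the new bond. The path opens with -0.22 e on C4 at the reactant end of the path and 0.19 e on C6. Then comes -0.24 e on C4 at the transition state, with 0.13 e on C6.

Where does this saddle point lie? This is a central transition state. Along the path the bonds change in one stage.

Now the energy. The setting, unless another is named: electronic energy, ωB97M-V/def2-TZVP//B3LYP-D3(BJ)/def2-SVP, the gas phase, with a barrier measured from the minimum at the reactant end of the path. The climb comes out as a barrier of 18.7 kcal/mol above the minimum at the reactant end of the path, in electronic energy at ωB97M-V/def2-TZVP//B3LYP-D3(BJ)/def2-SVP in the gas phase. The step ends with a reaction energy that comes to 7.7 kcal/mol between the minima at the two ends of the path, in electronic energy at ωB97M-V/def2-TZVP//B3LYP-D3(BJ)/def2-SVP in the gas phase.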